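I start with what is drawn. Here is the dipole, `c1ccc([CH:5]=[N+:3]=[N-:8])cc1`. C5 carries a phenyl group and one hydrogen, and C5, N3 and N8 stand in a row as the diazo unit. Here is the alkyne, `FC(F)(F)OC[C:7]#[CH:2]`. C2 carries one hydrogen. C7 carries a methylene group, and behind that methylene come an oxygen and a trifluoromethyl group. I will call that chain the ether arm.

Each end of the dipole has to find an end of the triple bond. I see two ways to line them up, and on each way two bonds form. On the substituted carbon at carbon path, C5-C7 forms and N8-C2 forms, giving `FC(F)(F)OC[C:7]1=[CH:2][N:8]=[N:3][C@@H:5]1c1ccccc1`. On the substituted carbon at nitrogen path, C5-C2 forms and N8-C7 forms, giving `FC(F)(F)OC[C:7]1=[CH:2][C@@H:5](c2ccccc2)[N:3]=[N:8]1`. Each product holds a ring of five atoms. In both products C5-N3 drops to a single bond, and C7-C2 ends as a double bond. The two products differ in where the groups land. In the product with C5-C7, the phenyl group and the ether arm sit on neighbouring ring atoms. In the product with C5-C2, C2 stands between the two carbons that carry them.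

Now the blind forecast. The forecaster reasoned that C5 would be the nucleophilic end of the dipole. It reasoned that the ether arm would pull density out of the triple bond by induction alone. The forecaster expected that C2 would then offer the most exposed empty orbital, and that C5 would prefer to bond there. The forecaster expected that the two groups would get in each other's way if C5 met C7. It reasoned that C5 bonding to C2 would set them across the forming ring from each other. The forecaster expected that the substituted carbon at nitrogen path would have the lower barrier.

I fix the ground rules: the level is ωB97M-V/def2-TZVP//B3LYP-D3(BJ)/def2-SVP in the gas phase, the energies are given in electronic energy and a barrier is counted from the separated molecules, unless something else is named. The blind forecast that the substituted carbon at nitrogen path would have the lower barrier does not hold: the barrier in electronic energy above the separated molecules at ωB97M-V/def2-TZVP//B3LYP-D3(BJ)/def2-SVP in the gas phase on the substituted carbon at carbon path, 12.2 kcal/mol, and that on the substituted carbon at nitrogen path, 12.9 kcal/mol, are about the same.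

Now I go to the saddle points. On each path the reacting atoms form a ring of five atoms at the transition state. I need a yardstick for how far a bond has come: bond orders are Wiberg bond orders in the IAO basis, at B3LYP-D3(BJ)/def2-SVP.

I take the substituted carbon at carbon path. There, C5-C7 has made 29% of its change in bond order at the transition state of the substituted carbon at carbon path. For the partner bond, N8-C2 has made 25% of its change in bond order. I note a synchronicity of 0.93 at the transition state of the substituted carbon at carbon path.

Over to the substituted carbon at nitrogen path. Here, C5-C2 has made 31% of its change in bond order at the transition state of the substituted carbon at nitrogen path. For its partner bond, N8-C7 has made 21% of its change in bond order. I note a synchronicity of 0.82 at the transition state of the substituted carbon at nitrogen path.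

Now I commit on the two barriers. The barrier in electronic energy above the separated molecules at ωB97M-V/def2-TZVP//B3LYP-D3(BJ)/def2-SVP in the gas phase of the substituted carbon at nitrogen path and that of the substituted carbon at carbon path lie 0.7 kcal/mol apart, which counts as about the same. The substituted carbon at carbon path and the substituted carbon at nitrogen path lie too close to name a winner.

What sets the two saddle points apart? I begin with the forming bonds as a pair. The mean share of their change in bond order that the two forming bonds have made at the transition state of the substituted carbon at carbon path, 27%, and that at the transition state of the substituted carbon at nitrogen path, 26%, are about the same. Next comes the balance between the two bonds of each pair. The synchronicity at the transition state of the substituted carbon at nitrogen path, 0.82, is smaller than that at the transition state of the substituted carbon at carbon path, 0.93. Where do the saddle points sit on the way from the separated molecules to the rings? The transition state is early in both paths.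

I turn to the two rings. The reaction energy in electronic energy between the separate, relaxed molecules of the two sides at ωB97M-V/def2-TZVP//B3LYP-D3(BJ)/def2-SVP in the gas phase on the substituted carbon at carbon path, -55.6 kcal/mol, and that on the substituted carbon at nitrogen path, -55.5 kcal/mol, are about the same.

One pair of barriers remains. The barrier in electronic energy above the separated molecules at B3LYP-D3(BJ)/def2-SVP in the gas phase on the substituted carbon at carbon path, 7.9 kcal/mol, is lower than that on the substituted carbon at nitrogen path, 9.6 kcal/mol.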